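I start from the drawing: `O=[C:6]1[CH:5]=[CH:8][C@:4]1(F)C(F)F>>O=[C:6]=[CH:5]/[CH:8]=[C:4](\F)C(F)F`.

One bond has to break: C6-C4, the ring bond between the carbonyl carbon and C4. No new bond forms. C6-C5 rises to a double bond, and that gives the chain its ketene end. C8-C4 rises to a double bond as well. C5-C8 drops to a single bond. I check the ring: as drawn it has four carbons, C6, C5, C8 and C4. C4 carries the fluorine and the difluoromethyl group, and both stay on C4 in the open chain. As drawn, from left to right, this step is an electrocyclic ring opening of a cyclobutenone to a vinylketene.

Now the geometries. I take the saddle point and the minima on both sides as optimised at B3LYP-D3(BJ)/def2-SVP. Every other level here is a single point on those geometries. Three questions are open. How high is the barrier at each level? How far apart do the levels put it? What does the reaction energy come to at each of them?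

Unless something else is named, an energy here is an electronic energy at B3LYP-D3(BJ)/def2-SVP in the gas phase, and a barrier is counted from the reactant at its lowest located minimum. I begin with the level of the geometries, and the calculation gives a barrier in electronic energy above the reactant at its lowest located minimum at B3LYP-D3(BJ)/def2-SVP in the gas phase that comes to 33.4 kcal/mol. I move to the single points, and the first of them yields a barrier in electronic energy above the reactant at its lowest located minimum at B3LYP/6-31G(d)//B3LYP-D3(BJ)/def2-SVP in the gas phase that comes to 33.8 kcal/mol. The ring opening then carries a barrier in electronic energy above the reactant at its lowest located minimum at M06-2X/6-311+G(d,p)//B3LYP-D3(BJ)/def2-SVP in the gas phase that comes to 36.4 kcal/mol. I end this round with a barrier in electronic energy above the reactant at its lowest located minimum at ωB97M-V/def2-TZVP//B3LYP-D3(BJ)/def2-SVP in the gas phase that comes to 36.9 kcal/mol.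

Now the other end of the step, the open chain set against the ring. I write down a reaction energy of -8.4 kcal/mol in electronic energy between the separate, relaxed molecules of the two sides at B3LYP-D3(BJ)/def2-SVP in the gas phase. The next entry is a reaction energy of -7.6 kcal/mol in electronic energy between the separate, relaxed molecules of the two sides at B3LYP/6-31G(d)//B3LYP-D3(BJ)/def2-SVP in the gas phase. I note a reaction energy of -6.1 kcal/mol in electronic energy between the separate, relaxed molecules of the two sides at M06-2X/6-311+G(d,p)//B3LYP-D3(BJ)/def2-SVP in the gas phase. That leaves a reaction energy of -4.4 kcal/mol in electronic energy between the separate, relaxed molecules of the two sides at ωB97M-V/def2-TZVP//B3LYP-D3(BJ)/def2-SVP in the gas phase.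

What separates each barrier from the one on the level of the geometries? I keep the same order. I take the first single point again: set against B3LYP-D3(BJ)/def2-SVP, B3LYP/6-31G(d)//B3LYP-D3(BJ)/def2-SVP moves the barrier, counted from the reactant at its lowest located minimum, by 0.4 kcal/mol, which counts as about the same, both in electronic energy in the gas phase. On to the next one: set against B3LYP-D3(BJ)/def2-SVP, M06-2X/6-311+G(d,p)//B3LYP-D3(BJ)/def2-SVP raises the barrier, counted from the reactant at its lowest located minimum, by 3.0 kcal/mol, both in electronic energy in the gas phase. I finish with the remaining one: set against B3LYP-D3(BJ)/def2-SVP, ωB97M-V/def2-TZVP//B3LYP-D3(BJ)/def2-SVP raises the barrier, counted from the reactant at its lowest located minimum, by 3.5 kcal/mol, both in electronic energy in the gas phase.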